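An ortho-fluorophenyl group and a trifluoromethyl group sit on the two carbons of the ring double bond in this lactone: `O=[C:5]1[CH2:2][C:3](c2ccccc2F)=[C:7](C(F)(F)F)[CH2:8][O:6]1>>O=[C:5]=[O:6].Fc1ccccc1[C:3](=[CH2:2])[C:7](C(F)(F)F)=[CH2:8]`. As drawn, from left to right, this step is a retro-hetero-Diels-Alder loss of carbon dioxide from a 3,6-dihydro-2-pyranone to a diene. The ring has six atoms: the carbonyl carbon C5, the methylene carbon C2, the alkene carbons C3 and C7, the methylene carbon C8 and the ring oxygen O6. C3 bears the ortho-fluorophenyl group and C7 bears the trifluoromethyl group. C2 stands between C3 and C5 and has two hydrogens and no other substituent. C8 stands between C7 and O6 and also has two hydrogens. O6 is the ester oxygen, bonded to C5 on one side and to C8 on the other. C5 also carries the carbonyl oxygen outside the ring, an atom with no label, and that double bond stays as it is through the step. The fluorine stands on the aryl carbon next to the one bonded to C3. Neither the aryl ring nor the trifluoromethyl group has a labelled atom of its own, and the bonds that change all lie in the six-membered ring.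

Two ring bonds break in this step: C2-C5 and C8-O6. These two bonds flank the O6-C5 link, and C5 and O6 are cut out of the ring as one unit. O6-C5 rises to a double bond, and C5 now bears two double bonds to oxygen in carbon dioxide. The other four ring carbons remain as a chain. C2-C3 rises to a double bond, C7-C8 rises to a double bond, and C3-C7 drops to a single bond. The new organic compound is an open-chain diene with methylene ends at C2 and C8, with the ortho-fluorophenyl group on C3 and the trifluoromethyl group on C7.

Both barriers count from the reactant at its lowest located minimum, at B3LYP-D3(BJ)/def2-SVP, with geometries and harmonic frequencies of that level, as an ideal gas at 298.15 K and 1 atm; in this class one molecule passes through the saddle point. A Gibbs free energy of activation adds to the electronic barrier the changes in zero-point energy, thermal enthalpy and, times minus the temperature, entropy. This reaction's barrier: 40.3 kcal/mol in electronic energy, 38.0 kcal/mol in free energy; the correction is -2.3 kcal/mol. Four in five of 491 counted reactions of the class show a correction from -2.9 kcal/mol to -1.4 kcal/mol, median -2.2 kcal/mol; here it lies inside that range. What to try on a further reaction of the class: take off 2.2 kcal/mol, allow a margin of 0.8 kcal/mol; at least four cases in five stayed inside that. What the median correction gives here, 38.1 kcal/mol, misses the computed 38.0 kcal/mol by 0.1 kcal/mol: inside the margin.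

How often such an estimate holds was counted on some computed cases of the class; for further cases it may hold less often.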